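Question: how high is the barrier of the step `C[CH:1]([C:6](N)=O)[NH:4][N:5]=[O:9]>>C[CH-:1]/[NH+:4]=[N:5]\[O:9][C:6](N)=O`, and what does its transition state look like, when a forecast from the structures alone is set against the calculation?

The forecaster could see the two drawn structures, the bonds that change, the level and the medium. It could see no energy, no length and no bond order. The drawings themselves say this. In the reactant `C[CH:1]([NH:4][N:5]=[O:9])[C:6](N)=O`, C1 carries a methyl group, the carbamoyl carbon C6 and the nitrogen N4, and N4 is joined to the nitroso group made of N5 and O9. In the product `C[CH-:1]/[NH+:4]=[N:5]\[O:9][C:6](N)=O`, C6 sits on O9. So C1-C6 breaks and C6-O9 forms, and the reacting atoms C1, N4, N5, O9 and C6 make a ring of five atoms at the transition state. As drawn, the product has a negative formal charge on C1 and a positive one on N4.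

From this the forecaster reasoned toward a barrier. It thought that the nitroso oxygen would be a weak nucleophile. It reasoned that the amino group on C6 should make this carbonyl carbon a poorer target for attack. The forecaster argued that cutting a carbon-carbon bond with both electrons left on C1 would give a poorly supported carbanion, and that separated charges should cost much energy in the gas phase. The climb was therefore expected to be very steep. The forecaster judged that the product should lie far above the reactant, so that the transition state would look like the product. On the lengths, the forecaster pictured C1-C6 as clearly stretched, and it expected C6-O9 to be already drawn in toward bonding distance.

Now the calculation, beginning with geometry. The optimised saddle point has a single imaginary frequency of 574i cm-1, and along the path the bonds change in one stage. The new bond comes next: the structure shows C6-O9 measuring 1.70 Å at the transition state, against C6-O9 measuring 1.38 Å at the product end of the path. The blind forecast of 1.85 Å for C6-O9 at the transition state was 0.15 Å too long, which counts as a hit. The carbon-carbon bond starts with C1-C6 measuring 1.55 Å at the reactant end of the path, and the saddle point has C1-C6 measuring 2.24 Å at the transition state. For this distance, the forecast of 2.10 Å for C1-C6 was 0.14 Å too short, which counts as a hit.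

The energy is the next question, and a convention is needed: unless something else is named, an energy here is an electronic energy at B3LYP-D3(BJ)/def2-SVP in the gas phase, and a barrier is counted from the minimum at the reactant end of the path. Single points on the same geometries give a 58.1 kcal/mol barrier in electronic energy above the minimum at the reactant end of the path at M06-2X/def2-TZVP//B3LYP-D3(BJ)/def2-SVP in the gas phase. A second functional gives a 59.0 kcal/mol barrier in electronic energy above the minimum at the reactant end of the path at ωB97M-V/def2-TZVP//B3LYP-D3(BJ)/def2-SVP in the gas phase. At the level of the geometry itself the climb comes out as a 56.1 kcal/mol barrier in electronic energy above the minimum at the reactant end of the path at B3LYP-D3(BJ)/def2-SVP in the gas phase. The blind forecast of 50.0 kcal/mol for the barrier in electronic energy above the minimum at the reactant end of the path at B3LYP-D3(BJ)/def2-SVP in the gas phase was 6.1 kcal/mol too low. The product end of the path corresponds to a reaction energy of 29.2 kcal/mol in electronic energy between the minima at the two ends of the path at B3LYP-D3(BJ)/def2-SVP in the gas phase.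

What remains is where on the path the saddle point lies. One definition comes in here: by bond order is meant the Wiberg bond order in the IAO basis, by charge the IAO charge. The analysis finds a C6-O9 bond order of 0.55 at the transition state and a C1-C6 bond order of 0.28. In terms of progress, C6-O9 has covered 56% of the way to its product bond order, and C1-C6 has covered 69% of the way to its product bond order. Averaged, the two forming and breaking bonds have made 63% of their change in bond order on average. As to the position of the saddle point, the blind forecast that the transition state would be late holds: this is a late transition state.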